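`C[C:9]#[N+:2][CH2-:8].C[C:6]#[C:1]c1c(F)c(F)c(F)c(F)c1F`

The partner common to both reactions is `C[C:9]#[N+:2][CH2-:8]`: a methyl group on C9, a methylene end at C8, and N2 between them. The other partner carries a methyl group on C6 and the varied group on C1: pentafluorophenyl in `C[C:6]#[C:1]c1c(F)c(F)c(F)c(F)c1F`, benzyl in `C[C:6]#[C:1]Cc1ccccc1`. The two reactions differ in that one group. The step as drawn, for the pentafluorophenyl member, is `C[C:9]#[N+:2][CH2-:8].C[C:6]#[C:1]c1c(F)c(F)c(F)c(F)c1F>>C[C:9]1=[N:2][CH2:8][C:6](C)=[C:1]1c1c(F)c(F)c(F)c(F)c1F`. Two bonds form, C9-C1 and C8-C6. The drawn product has a five-membered ring. The varied group sits directly on C1, an atom that gains a bond, and C1 is joined to C6, the atom that gains the other.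

Questions to keep in view: how high is the barrier in each member? How long is C9-C1, the new bond at the changed atom, in each transition state? What does C8-C6 do at the other end? What charge sits on C6?

For the energies, the level is ωB97M-V/def2-TZVP//B3LYP-D3(BJ)/def2-SVP in the gas phase and the energies are given in electronic energy, unless something else is named; a barrier is counted from the complex of the two partners. For the barrier, going from the benzyl member to the pentafluorophenyl member lowers the barrier in electronic energy above the complex of the two partners at ωB97M-V/def2-TZVP//B3LYP-D3(BJ)/def2-SVP in the gas phase by 1.9 kcal/mol, from 14.5 kcal/mol to 12.6 kcal/mol. For comparison, the calculation also shows a barrier for the benzyl member of 13.1 kcal/mol in electronic energy above the complex of the two partners at B3LYP-D3(BJ)/def2-SVP in the gas phase, beside a barrier for the pentafluorophenyl member of 12.3 kcal/mol in electronic energy above the complex of the two partners at B3LYP-D3(BJ)/def2-SVP in the gas phase.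

For bonds and charges, bond orders are Wiberg bond orders in the IAO basis and charges are IAO charges, at B3LYP-D3(BJ)/def2-SVP. The bond to look at now is the one on the changed atom. C9-C1 at the transition state of the benzyl member, 2.45 Å, is shorter than that bond at the transition state of the pentafluorophenyl member, 2.51 Å. Then C8-C6, the new bond at the methylene end. The two members are about the same in the C8-C6 distance, the charge on C8 and the charge on C1, all at the transition state.

Now each member's two new bonds side by side. C9-C1 at the transition state of the benzyl member, 2.45 Å, and C8-C6, 2.48 Å, are about the same, and C8-C6 and C9-C1 are about equally far along at the transition state of the benzyl member. C9-C1 at the transition state of the pentafluorophenyl member, 2.51 Å, is longer than C8-C6, 2.46 Å.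

Where does the saddle point stand on the path? The transition state is early in both members. As for where the step ends, the reaction energy in electronic energy between the minima at the two ends of the path at ωB97M-V/def2-TZVP//B3LYP-D3(BJ)/def2-SVP in the gas phase for the benzyl member, -90.6 kcal/mol, and that for the pentafluorophenyl member, -91.3 kcal/mol, are about the same.

That leaves the charge on C6, the neighbour of the changed atom. The charge on C6 at the transition state of the benzyl member, -0.08 e, is more negative than that at the transition state of the pentafluorophenyl member, -0.03 e.

How does the barrier go with the charge on C6 in this pair?

In this pair the lower barrier in electronic energy above the complex of the two partners at ωB97M-V/def2-TZVP//B3LYP-D3(BJ)/def2-SVP in the gas phase goes with the less negative charge on C6 at the transition state.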